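The bonds to make and break lie in `N[C:5](=O)[O:2][C:7](=O)[O:6]O>>O=[C:7]=[O:2].N[C:5](=O)[O:6]O`: C5-O6 forms, C5-O2 breaks, C7-O6 breaks, C7-O2 rises to a double bond.

A class here gathers steps in which the same bonds change; in this step a carbon-oxygen bond forms, two carbon-oxygen bonds break and a carbon-oxygen single bond becomes a double bond; its fellow members are steps that start from one molecule, from two public data sets, recomputed here. The class takes in which changing bonds share an atom and leaves out all else in a structure; in size the members go up to 10 non-hydrogen atoms.

What is the starting molecule? It is the single open chain `N[C:5](=O)[O:2][C:7](=O)[O:6]O`, with no ring as drawn. C5 carries an amino group, a carbonyl oxygen and a single bond to O2. O2 bridges C5 and C7. C7 carries a carbonyl oxygen of its own and a single bond to O6. O6 is bonded to a further oxygen, and that oxygen bears the hydrogen. C5 and O6 are not bonded in it.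

What do the reacting atoms make up at the saddle point? C5, O2, C7 and O6 form a ring of four atoms there.

What is new in the products? There are two molecules where there was one. C7 now bears two double bonds to oxygen, one of them to O2, in carbon dioxide, `O=[C:7]=[O:2]`. In `N[C:5](=O)[O:6]O`, C5 now bears O6 where it bore O2.

The two barriers are taken from the minimum at the reactant end of the path; one level serves throughout, B3LYP-D3(BJ)/def2-SVP, for geometries and harmonic frequencies too; free energies are for an ideal gas at 1 atm, 298.15 K; in this class one molecule passes through the saddle point. A free energy of activation holds more than the electronic barrier: the changes in zero-point energy and thermal enthalpy, and the entropy change times minus the temperature. In electronic energy the barrier is 37.2 kcal/mol, in free energy 36.4 kcal/mol: this step's correction comes to -0.8 kcal/mol. -2.1 kcal/mol is the median correction over 110 of the class's steps, and -3.4 kcal/mol to -0.9 kcal/mol holds four in five of them; the step told here lies over that range. With 2.1 kcal/mol taken off, the electronic barrier met the barrier in free energy within 1.3 kcal/mol in at least four of five counted steps; the same serves for a further step of the class. Applied here the rule yields 35.1 kcal/mol, the calculation 36.4 kcal/mol; that leaves 1.3 kcal/mol, which is inside the margin; the margin is the greater distance from the median to an end of the range, so a step past the end nearer the median may still fall inside it.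

How often such an estimate holds was counted on some computed cases of the class; for further cases it may hold less often.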